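`CC[C:7]#[N+:8][S-:1].C[C:4](C)=[CH:6]CC#N`

How does the group on C7 affect the barrier of this ring-forming reaction, and what else changes from member to member?

Let us take it in order, from the drawings to the numbers. Begin with the ethyl member as drawn: `CC[C:7]#[N+:8][S-:1].C[C:4](C)=[CH:6]CC#N>>CC[C:7]1=[N:8][S:1][C:4](C)(C)[C@H:6]1CC#N`. In `CC[C:7]#[N+:8][S-:1]` the atoms C7, N8 and S1 form a straight chain. C7 is triple-bonded to N8, N8 carries a formal positive charge, S1 carries a formal negative charge, and the ethyl group sits on C7. The partner is `C[C:4](C)=[CH:6]CC#N`, with a double bond between C4 and C6. C4 bears two methyl groups. C6 bears one hydrogen and a methylene that ends in a cyano group.

Now connect the two molecules. Two bonds form, C7-C6 and S1-C4, while C6-C4 drops to a single bond and C7-N8 drops to a double bond. The product, `CCC1=NSC(C)(C)[C@H]1CC#N`, contains a five-membered ring of one sulfur, one nitrogen and three carbons.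

The same alkene serves all four members, and what varies is the group on C7. Compare `FC(F)(F)[C:7]#[N+:8][S-:1]`, `FC(F)[C:7]#[N+:8][S-:1]` and `N#CC[C:7]#[N+:8][S-:1]` with the ethyl compound. In each one the varied group is bonded directly to C7, an atom of the new C7-C6 bond, and S1 stands at the other end of the chain. The four groups fall into two pairs as drawn. In the trifluoromethyl and difluoromethyl members, the carbon bonded to C7 carries fluorine: three atoms in the first, two and a hydrogen in the second. In the ethyl and cyanomethyl members, that carbon is a methylene, and the difference lies one atom further out, where a methyl group or a cyano group is attached.

What might one predict from these drawings alone? The forecaster reasoned that the decisive interaction would be between the filled orbital of the alkene and the empty orbital of the chain. It reasoned that electron-withdrawing groups on C7 would pull that empty orbital down. The forecaster expected that the barrier would fall as the group became more withdrawing. It judged that the trifluoromethyl group would give the lowest barrier. The difluoromethyl group should come next, almost as withdrawing. The cyanomethyl group should be weaker than either, with one saturated carbon between its cyano group and C7. The ethyl group should be mildly donating and should give the highest barrier of the four. Hold that ranking in mind as we turn to the calculation.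

Before any energy appears, we need the convention: unless something else is named, an energy here is an electronic energy at ωB97M-V/def2-TZVP on geometries from B3LYP-D3(BJ)/def2-SVP in the gas phase, and a barrier is counted from the separated molecules. Now the barriers themselves. The blind forecast that the barriers would rise in the order the trifluoromethyl member, the difluoromethyl member, the cyanomethyl member and the ethyl member holds as far as the calculation tells them apart: in rising order of the barrier in electronic energy above the separated molecules at ωB97M-V/def2-TZVP//B3LYP-D3(BJ)/def2-SVP in the gas phase: the cyanomethyl member, 6.9 kcal/mol, and the difluoromethyl member, 6.9 kcal/mol, and the trifluoromethyl member, 7.0 kcal/mol, about the same; the ethyl member, 11.6 kcal/mol. The four members cover a range of 4.7 kcal/mol between the lowest and the highest value of the barrier in electronic energy above the separated molecules at ωB97M-V/def2-TZVP//B3LYP-D3(BJ)/def2-SVP in the gas phase in the series.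

Does anything change along with the barrier? Take one quantity at a time, beginning with the energy of the whole reaction. In rising order of the reaction energy in electronic energy between the separate, relaxed molecules of the two sides at ωB97M-V/def2-TZVP//B3LYP-D3(BJ)/def2-SVP in the gas phase: the trifluoromethyl member, -61.5 kcal/mol, and the difluoromethyl member, -60.6 kcal/mol, about the same; the cyanomethyl member, -57.8 kcal/mol; the ethyl member, -49.3 kcal/mol.

Next, look at the transition state itself. For what comes now, the charges are IAO charges and the bond orders are of Wiberg's kind, in the IAO basis, at B3LYP-D3(BJ)/def2-SVP. The transition state is early in all four members. Consider the sulfur side of the ring: in rising order of the length of S1-C4 at the transition state: the ethyl member, 2.73 Å; the cyanomethyl member, 2.82 Å; the difluoromethyl member, 2.96 Å, and the trifluoromethyl member, 2.96 Å, about the same. On the other side, the optimised structures have C7-C6 at 2.23 Å at the transition state of the ethyl member and C7-C6 at 2.26 Å at the transition state of the cyanomethyl member. Beside these stand C7-C6 at 2.24 Å at the transition state of the trifluoromethyl member and C7-C6 at 2.23 Å at the transition state of the difluoromethyl member. At the transition state of the ethyl member, C7-C6 and S1-C4 are about equally far along.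

Finally, the charges, one atom at a time. At the carbon that carries the varied group, the calculation has 0.12 e on C7 at the transition state of the ethyl member and 0.10 e on C7 at the transition state of the cyanomethyl member. The two members with fluorine have 0.05 e on C7 at the transition state of the difluoromethyl member and 0.02 e on C7 at the transition state of the trifluoromethyl member. At the sulfur end of the chain, the computed values are -0.01 e on S1 at the transition state of the ethyl member and 0.01 e on S1 at the transition state of the cyanomethyl member, and beside them stand 0.02 e on S1 at the transition state of the difluoromethyl member and 0.05 e on S1 at the transition state of the trifluoromethyl member.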